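A: Start from the drawing, `C1CCC([C:1](/[CH:3]=[CH:9]\[CH:7]=[CH2:8])=[O:4])C1`. C1 is a ketone carbon bearing a cyclopentyl ring on one side and the chain C3, C9, C7, C8 on the other. O4 sits on C1, and C8 is a terminal methylene end.
B: What has to change to reach `C1CCC([C:1]2=[CH:3][CH:9]=[CH:7][CH2:8][O:4]2)C1`?
A: C8-O4 forms and closes a six-membered ring. C1-O4 drops to a single bond, as do C9-C3 and C8-C7. C3-C1 rises to a double bond, and so does C7-C9. The cyclopentyl ring stays as drawn.
B: How high would one put the climb from the structures alone?
A: The forecaster reasoned that the lowest reactant form should first have to turn its carbonyl toward the diene at some cost. It thought the closure itself would be mild, and it expected the cyclopentyl group to act as a spectator.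
B: And the energy of reaction?
A: The forecaster argued that the lost carbonyl pi bond and conjugation should be roughly repaid by the new sigma bond. It expected the ring side to come out slightly ahead.
B: Fix the convention.
A: Throughout, the level is ωB97M-V/def2-TZVP//B3LYP-D3(BJ)/def2-SVP in the gas phase and the energies are given in electronic energy, unless something else is named; a barrier is counted from the reactant at its lowest located minimum. The saddle point then stands for a barrier of 22.2 kcal/mol in electronic energy above the reactant at its lowest located minimum at ωB97M-V/def2-TZVP//B3LYP-D3(BJ)/def2-SVP in the gas phase.
B: On the height, then.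
A: The blind forecast of 24.0 kcal/mol for the barrier in electronic energy above the reactant at its lowest located minimum at ωB97M-V/def2-TZVP//B3LYP-D3(BJ)/def2-SVP in the gas phase was 1.8 kcal/mol too high, which counts as a hit. The two sides are linked by a reaction energy in electronic energy between the separate, relaxed molecules of the two sides at ωB97M-V/def2-TZVP//B3LYP-D3(BJ)/def2-SVP in the gas phase that comes to -1.9 kcal/mol. The blind forecast of -4.0 kcal/mol for the reaction energy in electronic energy between the separate, relaxed molecules of the two sides at ωB97M-V/def2-TZVP//B3LYP-D3(BJ)/def2-SVP in the gas phase was 2.1 kcal/mol too low.
B: Now change the kind of energy.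
A: With zero-point energy, going from electronic energy to electronic energy with zero-point energy at B3LYP-D3(BJ)/def2-SVP in the gas phase moves the barrier, counted from the reactant at its lowest located minimum, by 0.1 kcal/mol, which counts as about the same. The enthalpy of activation is the difference in thermal heat content between saddle point and reactant, zero-point and thermal terms included. The calculation finds a barrier of 21.4 kcal/mol in enthalpy above the reactant at its lowest located minimum at ωB97M-V/def2-TZVP//B3LYP-D3(BJ)/def2-SVP in the gas phase. Next comes a barrier of 23.2 kcal/mol in free energy (harmonic, 1 atm) above the reactant at its lowest located minimum at ωB97M-V/def2-TZVP//B3LYP-D3(BJ)/def2-SVP in the gas phase. Treating the low modes differently leaves a barrier of 23.0 kcal/mol in free energy (low modes after Grimme, 1 atm) above the reactant at its lowest located minimum at ωB97M-V/def2-TZVP//B3LYP-D3(BJ)/def2-SVP in the gas phase, and the other standard state has a barrier of 23.0 kcal/mol in free energy (low modes after Grimme, 1 M) above the reactant at its lowest located minimum at ωB97M-V/def2-TZVP//B3LYP-D3(BJ)/def2-SVP in the gas phase.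
B: Same geometries, other levels?
A: Side by side, the barrier in electronic energy above the reactant at its lowest located minimum in the gas phase, always with the saddle point and the minima on both sides as optimised at B3LYP-D3(BJ)/def2-SVP, comes to 21.3 kcal/mol at B3LYP-D3(BJ)/def2-SVP, 22.5 kcal/mol at B3LYP/6-31G(d), 23.1 kcal/mol at M06-2X/6-31G(d), 23.3 kcal/mol at M06-2X/def2-TZVP and 22.2 kcal/mol at ωB97M-V/def2-TZVP.
B: And a medium?
A: For acetonitrile, going from the gas phase to a conductor-like polarizable continuum model of acetonitrile at B3LYP-D3(BJ)/def2-SVP, in electronic energy, raises the barrier, counted from the reactant at its lowest located minimum, by 1.1 kcal/mol, while going from the gas phase to the SMD (solvation model based on density) continuum model of acetonitrile at B3LYP-D3(BJ)/def2-SVP, in electronic energy, moves the barrier, counted from the reactant at its lowest located minimum, by 0.4 kcal/mol, which counts as about the same. For toluene, going from the gas phase to the SMD (solvation model based on density) continuum model of toluene at B3LYP-D3(BJ)/def2-SVP, in electronic energy, moves the barrier, counted from the reactant at its lowest located minimum, by 0.0 kcal/mol, which counts as about the same.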